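Which bonds have to be made and broken in `C[CH:7]=[C:5]=O.O=[C:3]=[CH:2]F>>C[C@H:7]1[C:5](=O)[C@H:2](F)[C:3]1=O`, and between which atoms? The step drawn here, read from left to right, is a [2+2] cycloaddition of two ketenes to a cyclobutane-1,3-dione. C7-C3 and C5-C2 are the two bonds to be made, each a new bond between the two ketenes. Gone on the product side are the carbon-carbon double bonds of the ketenes: C7-C5 drops to a single bond, and C2-C3 drops to a single bond. On the left stand two separate molecules, methylketene `C[CH:7]=[C:5]=O` and fluoroketene `O=[C:3]=[CH:2]F`. On the right stands one molecule, `C[C@H:7]1[C:5](=O)[C@H:2](F)[C:3]1=O`, with a four-membered ring made of carbon atoms alone. In methylketene, C7 is the end that carries the methyl group, and C5 is the end that carries the oxygen. In fluoroketene, C2 carries the fluorine, and C3 carries the oxygen. Each new bond links an oxygen-bearing carbon of one ketene to the substituted carbon of the other. In the product, C7 and C2 are drawn as stereocentres, and each of them bears one hydrogen. Both reaction energies are taken between the separate, relaxed molecules of the two sides, the reactant side's energy being taken off the product side's; in this class two molecules become one; geometries, harmonic frequencies and energies are all computed at B3LYP-D3(BJ)/def2-SVP in the gas phase. For this step the calculation gives a reaction energy of -36.1 kcal/mol in electronic energy and of -32.4 kcal/mol with zero-point energy: its correction is +3.7 kcal/mol. The correction is a change in zero-point energy, the energy that every vibration keeps even at absolute zero: where two molecules join, part of their translation and rotation turns into new vibrations, which add to the product side's zero-point energy. For the 22,029 computed steps of whatever class in which two molecules become one, the largest with 28 non-hydrogen atoms, +4.5 kcal/mol is the median correction, and from +3.4 kcal/mol to +5.6 kcal/mol lie four in five; without a class to go by, the estimate is the electronic reaction energy plus 4.5 kcal/mol, give or take 1.1 kcal/mol. That margin comes from the classes counted, most of them cycloadditions, and holds less often outside them. Narrowed to this class (52 counted steps) the median correction is +3.4 kcal/mol and four in five fall between +3.2 kcal/mol and +3.7 kcal/mol; the step told here stands at the upper end of that range. The finer rule puts the reaction energy with zero-point energy of a further step of the class at its electronic reaction energy plus 3.4 kcal/mol, margin 0.3 kcal/mol, that range's farthest reach from its median; the margins told here describe the correction's spread, not the reaction energy's accuracy. On this step, by the count of molecules alone, -36.1 kcal/mol plus 4.5 kcal/mol gives -31.6 kcal/mol, 0.8 kcal/mol from the computed -32.4 kcal/mol: inside the count's margin of 1.1 kcal/mol. The class's rule on this step: -36.1 kcal/mol plus 3.4 kcal/mol gives -32.7 kcal/mol, 0.3 kcal/mol from the computed -32.4 kcal/mol, inside the class's margin of 0.3 kcal/mol; the nearer estimate is the class's.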